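`CC(=O)[CH:7]=[N+:2]=[N-:8].C[C:9]#[C:5]C(F)F`

I start with what is drawn. An acetyl group sits on C7, the carbon end of the diazo unit, and C7 carries one hydrogen as well. Across from it stands the alkyne, with a methyl group on C9 and a difluoromethyl group on C5. I write the step out: `CC(=O)[CH:7]=[N+:2]=[N-:8].C[C:9]#[C:5]C(F)F>>CC(=O)[C@H:7]1[N:2]=[N:8][C:5](C(F)F)=[C:9]1C`. As drawn, from left to right, this step is a 1,3-dipolar cycloaddition of a diazo compound to an alkyne. Now I mark the changes. C7-C9 forms. N8-C5 forms. C7-N2 drops to a single bond, and C5-C9 drops from a triple to a double bond. The product ring has five atoms: C7, N2, N8, C5 and C9. The acetyl group now sits on a ring carbon, and C7 is a stereocentre.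

Next, what one would expect from these structures. The acetyl group should lower the frontier orbitals of the dipole. A stabilised diazo compound of this kind should be sluggish. The forecaster thought an internal alkyne less reactive than a terminal one. It reasoned that the methyl group on C9 would raise the barrier slightly. The forecaster expected a large, negative reaction energy. Lost conjugation between the acetyl group and the diazo system should temper that slightly.

How high is the climb? I need my terms fixed before I answer. The level is ωB97M-V/def2-TZVP//B3LYP-D3(BJ)/def2-SVP in the gas phase, the energies are given in electronic energy and a barrier is counted from the complex of the two partners, unless something else is named. The saddle point stands at a barrier of 23.5 kcal/mol above the complex of the two partners, in electronic energy at ωB97M-V/def2-TZVP//B3LYP-D3(BJ)/def2-SVP in the gas phase. The blind forecast of 21.0 kcal/mol for the barrier in electronic energy above the complex of the two partners at ωB97M-V/def2-TZVP//B3LYP-D3(BJ)/def2-SVP in the gas phase turned out 2.5 kcal/mol too low.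

That was bare electronic energy, and I go on from there, one kind at a time. Zero-point energy is the vibrational energy that a molecule keeps in its lowest state, even at absolute zero. With that term in place, I write down a barrier of 23.8 kcal/mol above the complex of the two partners, in electronic energy with zero-point energy at ωB97M-V/def2-TZVP//B3LYP-D3(BJ)/def2-SVP in the gas phase. Enthalpy comes next, with a barrier of 22.7 kcal/mol above the complex of the two partners, in enthalpy at ωB97M-V/def2-TZVP//B3LYP-D3(BJ)/def2-SVP in the gas phase. Then I take a barrier of 26.5 kcal/mol above the complex of the two partners, in free energy (harmonic, 1 atm) at ωB97M-V/def2-TZVP//B3LYP-D3(BJ)/def2-SVP in the gas phase. The treatment of the low modes comes after that, and I note a barrier of 25.4 kcal/mol above the complex of the two partners, in free energy (low modes after Grimme, 1 atm) at ωB97M-V/def2-TZVP//B3LYP-D3(BJ)/def2-SVP in the gas phase. The standard state is the last thing to change. The harmonic treatment gives a barrier of 26.5 kcal/mol above the complex of the two partners, in free energy (harmonic, 1 M) at ωB97M-V/def2-TZVP//B3LYP-D3(BJ)/def2-SVP in the gas phase. The low-mode treatment gives a barrier of 25.4 kcal/mol above the complex of the two partners, in free energy (low modes after Grimme, 1 M) at ωB97M-V/def2-TZVP//B3LYP-D3(BJ)/def2-SVP in the gas phase.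

Now I leave the kind of energy alone and change the method. Keeping the structures of the saddle point and of the minima on both sides as B3LYP-D3(BJ)/def2-SVP gave them, the barrier in electronic energy above the complex of the two partners in the gas phase is 22.6 kcal/mol at B3LYP-D3(BJ)/def2-SVP, 21.5 kcal/mol at PBE0-D3(BJ)/def2-TZVP, 24.6 kcal/mol at ωB97X-D/6-311+G(d,p) and 23.5 kcal/mol at ωB97M-V/def2-TZVP. I compare each with the method that made the structures. For the first, going from B3LYP-D3(BJ)/def2-SVP to PBE0-D3(BJ)/def2-TZVP//B3LYP-D3(BJ)/def2-SVP, in electronic energy in the gas phase, lowers the barrier, counted from the complex of the two partners, by 1.1 kcal/mol. For the second, going from B3LYP-D3(BJ)/def2-SVP to ωB97X-D/6-311+G(d,p)//B3LYP-D3(BJ)/def2-SVP, in electronic energy in the gas phase, raises the barrier, counted from the complex of the two partners, by 2.0 kcal/mol.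

One question remains: where does the step lead? The path has a reaction energy of -39.5 kcal/mol between the minima at the two ends of the path, in electronic energy at B3LYP-D3(BJ)/def2-SVP in the gas phase. The path also has a reaction energy of -44.3 kcal/mol between the minima at the two ends of the path, in electronic energy at ωB97M-V/def2-TZVP//B3LYP-D3(BJ)/def2-SVP in the gas phase. The blind forecast of -43.0 kcal/mol for the reaction energy in electronic energy between the minima at the two ends of the path at ωB97M-V/def2-TZVP//B3LYP-D3(BJ)/def2-SVP in the gas phase turned out 1.3 kcal/mol too high, which counts as a hit.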